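Read as drawn, `C1[C@H]2[C@@H:1]([CH:6]=[CH:7]1)[C@H:4]2[CH3:8]>>C1[C@H]([CH:4]=[CH2:8])[CH:1]=[CH:6][CH2:7]1` carries a methyl group, C8, on C4 of a three-membered ring, and a double bond, C6-C7, on the neighbouring C1. A carbon-hydrogen bond forms, a carbon-carbon bond breaks, a carbon-hydrogen bond breaks, two carbon-carbon single bonds become double bonds and a carbon-carbon double bond becomes a single bond: this step and the other members of its class, steps that start from one molecule, taken from two public data sets and computed anew, share this pattern of bonds. In the steps of one class the same bonds change and the same ones share an atom; the members have at most 10 non-hydrogen atoms. The reactant is a bicyclic alkene: a five-membered ring and a three-membered ring share the bond between C1 and an unlabelled ring carbon. C4 closes the three-membered ring and bears one hydrogen besides its methyl group. The five-membered ring runs from C1 through C6 and C7 to an unlabelled methylene and back through the shared carbon. C1, C6 and C7 each bear one hydrogen. The reacting hydrogen starts on the methyl carbon: the C8-H8 bond breaks and the C7-H8 bond forms. The C4-C1 bond breaks, and the three-membered ring opens. C8-C4 rises to a double bond, C6-C1 rises to a double bond, and C7-C6 drops to a single bond. The product `[CH2:8]=[CH:4][C@@H]1[CH:1]=[CH:6][CH2:7]C1` is a cyclopentene with a vinyl group on the ring carbon once shared, and C7 is now a ring methylene bearing the former H8. Counted from the minimum at the reactant end of the path: electronic energies, gas phase, geometries from B3LYP-D3(BJ)/def2-SVP throughout. This step's barrier is 42.2 kcal/mol at B3LYP/def2-SVP and 41.1 kcal/mol at B3LYP-D3(BJ)/def2-SVP: it moves by -1.1 kcal/mol. Among the 50 steps of its class computed alike the median move is -1.0 kcal/mol; between -1.5 kcal/mol and -0.2 kcal/mol lie eight of ten: this step lies inside that span. To estimate the barrier at B3LYP-D3(BJ)/def2-SVP of a next step computed alike, take its barrier at B3LYP/def2-SVP, add the median of the class and keep 0.8 kcal/mol as allowance; eight of ten or more of the counted steps lay inside. With nothing added this step's barrier at B3LYP/def2-SVP lies 1.1 kcal/mol from the one at B3LYP-D3(BJ)/def2-SVP; the class's median brings it to 41.2 kcal/mol, which is 0.1 kcal/mol off: within the allowance. This step belongs to the 50 steps counted.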